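`[CH2:6]=[CH:2][CH:9]=[CH2:4].O=C(C(F)(F)F)[CH:1]=[CH2:8]`

Start with the ring in which the bonds change. At the saddle point the reacting atoms C1, C8, C6, C2, C9 and C4 form a ring of six atoms, and you can trace it yourself from the two starting molecules. One is the diene `[CH2:6]=[CH:2][CH:9]=[CH2:4]`, taken in its s-cis shape. Its partner is `O=C(C(F)(F)F)[CH:1]=[CH2:8]`, whose C1 bears the carbonyl group with the trifluoromethyl group on it. The approach is endo.

What has to happen? Two bonds form. C6-C8 closes at one end of the diene, and C4-C1 is the new bond at the other end. Inside the diene, C6-C2 drops to a single bond, C9-C4 drops to a single bond, and C2-C9 rises to a double bond. In the partner, C8-C1 drops to a single bond. The product is `O=C(C(F)(F)F)[C@H:1]1[CH2:4][CH:9]=[CH:2][CH2:6][CH2:8]1`, a cyclohexene with the trifluoroacetyl group on C1.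

Now to the matter of today. The saddle point and the minima on both sides were optimised at B3LYP-D3(BJ)/def2-SVP, and every other level named below is a single point on those structures. How high is the barrier at each level? And how does the reaction energy come out at each?

You need a convention before any energy is named: what follows is electronic energy at B3LYP-D3(BJ)/def2-SVP in the gas phase wherever nothing else is named, with each barrier counted from the separated molecules.

Take the barriers, one level after another. For the climb to the saddle point the calculation finds a 4.7 kcal/mol barrier in electronic energy above the separated molecules at B3LYP-D3(BJ)/def2-SVP in the gas phase. With the dispersion term left out you get a 14.4 kcal/mol barrier in electronic energy above the separated molecules at B3LYP/def2-SVP//B3LYP-D3(BJ)/def2-SVP in the gas phase. The third level yields an 8.9 kcal/mol barrier in electronic energy above the separated molecules at ωB97X-D/def2-SVP//B3LYP-D3(BJ)/def2-SVP in the gas phase.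

What about the two sides of the reaction? At the geometry's own level, the computed value is a -46.4 kcal/mol reaction energy in electronic energy between the separate, relaxed molecules of the two sides at B3LYP-D3(BJ)/def2-SVP in the gas phase. Next in line stands a -38.1 kcal/mol reaction energy in electronic energy between the separate, relaxed molecules of the two sides at B3LYP/def2-SVP//B3LYP-D3(BJ)/def2-SVP in the gas phase. The list closes with a -54.1 kcal/mol reaction energy in electronic energy between the separate, relaxed molecules of the two sides at ωB97X-D/def2-SVP//B3LYP-D3(BJ)/def2-SVP in the gas phase.

Now the shifts of the barrier, in the same order of levels. As for the dispersion term, at B3LYP-D3(BJ)/def2-SVP, in electronic energy, the D3(BJ) dispersion term lowers the barrier, counted from the separated molecules, by 9.7 kcal/mol. And for the other level, going from B3LYP-D3(BJ)/def2-SVP to ωB97X-D/def2-SVP//B3LYP-D3(BJ)/def2-SVP, in electronic energy in the gas phase, raises the barrier, counted from the separated molecules, by 4.2 kcal/mol. Outside that comparison, ωB97M-V/def2-TZVP, which benchmarks usually find more accurate, gives this step a barrier of 12.1 kcal/mol and a reaction energy of -46.5 kcal/mol on the same geometries.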